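`c1cncc([C@H:7]2O[CH2:9][CH:1]=[CH:8]2)c1`

The bond H7-H9 forms, H7-C7 breaks and C9-H9 breaks in this reaction: `c1cncc([C@H:7]2O[CH2:9][CH:1]=[CH:8]2)c1>>c1cncc(-[c:7]2o[cH:9][cH:1][cH:8]2)c1.[H][H]`. The step drawn here, read from left to right, is a loss of dihydrogen from a five-membered ring (a 1,4-elimination across the ring).

On the left stands one molecule: a five-membered ring of four carbons and one oxygen, with a pyridyl group on the ring carbon C7. That pyridine ring is bonded through a carbon two bonds away from its nitrogen. The ring oxygen joins C7 to C9. C7 also carries the hydrogen H7, is bonded to C8, and is a stereocentre as drawn. C9 is a ring methylene carbon, with H9 and a second hydrogen, and is bonded to C1. The double bond of the ring lies between C8 and C1. On the right stand two molecules: a furan carrying the pyridyl group, and dihydrogen. C8-C1 drops to a single bond. C7-C8 rises to a double bond. C1-C9 rises to a double bond as well. In the furan, C7 bears the pyridyl group and no hydrogen, and C9 bears one hydrogen.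

Both levels are run on one set of geometries, from B3LYP-D3(BJ)/def2-SVP; all energies are electronic energies in the gas phase; reaction energies are differences between the separate, relaxed molecules of the two sides. The reaction energy of this step is 5.3 kcal/mol at B3LYP/def2-SVP, 7.3 kcal/mol at B3LYP-D3(BJ)/def2-SVP: a shift of +2.0 kcal/mol. Among the 210 steps counted for this class, the shift has a median of +1.7 kcal/mol, eight of ten from +1.4 kcal/mol to +2.1 kcal/mol; this step, one of those counted, lies inside that span. On a further step of the class, its reaction energy at B3LYP/def2-SVP plus 1.7 kcal/mol stands for the one at B3LYP-D3(BJ)/def2-SVP, give or take 0.4 kcal/mol, that span's farthest reach from its median; such a margin covers the move from one level to the other and says nothing of the error left at the second. This step by the rule: 5.3 kcal/mol plus 1.7 kcal/mol comes to 7.0 kcal/mol; the value computed at B3LYP-D3(BJ)/def2-SVP is 7.3 kcal/mol; the two values lie 0.3 kcal/mol apart, inside the margin.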